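Read from the structures, `C[Si](C)(C)C[N:1]=[N+:8]=[N-:6].C[C:4]#[C:2]Br>>C[Si](C)(C)C[n:1]1[n:8][n:6][c:2](Br)[c:4]1C` puts a methylene group on N1, a methyl group on C4 and a bromine atom on C2. The step drawn here, read from left to right, is a 1,3-dipolar cycloaddition of an azide to an alkyne. The azide `C[Si](C)(C)C[N:1]=[N+:8]=[N-:6]` is a chain of three nitrogen atoms, N1, N8 and N6, drawn with double bonds N1-N8 and N8-N6, a formal positive charge on N8 and a formal negative charge on N6. Its methylene carbon links N1 to a silicon atom that bears three methyl groups. The alkyne `C[C:4]#[C:2]Br` has its triple bond between C4 and C2. The product `C[c:4]1[c:2](Br)[n:6][n:8][n:1]1C[Si](C)(C)C` is a neutral triazole, a five-membered ring of three nitrogen atoms and two carbon atoms. Two bonds are new on the product side: N1-C4 forms, joining the azide nitrogen that bears the methylene group to the alkyne carbon that bears the methyl group, and N6-C2 forms, joining the negatively charged end of the azide to the carbon that bears bromine. No bond is drawn as gone outright: N1-N8, N8-N6 and C4-C2 stand in the product as bonds of the ring, and the formal charges of the azide are gone. In the ring, N8 lies between N1 and N6, the methylene and methyl groups stand on neighbouring atoms, and the bromine-bearing carbon stands next to N6, which carries no substituent. Both levels are run on one set of geometries, from B3LYP-D3(BJ)/def2-SVP; electronic energies in the gas phase are used throughout; reaction energies are differences between the separate, relaxed molecules of the two sides. From M06-2X/def2-TZVP to ωB97M-V/def2-TZVP this step's reaction energy goes from -76.0 kcal/mol to -80.6 kcal/mol: a shift of -4.6 kcal/mol. Within the class, over 427 counted steps, the shift has its median at -3.5 kcal/mol; -4.5 kcal/mol to -3.1 kcal/mol holds eight of ten; this step is among those counted and lies under that span. As to a further step of the class, the reaction energy at ωB97M-V/def2-TZVP is estimated as the one at M06-2X/def2-TZVP less 3.5 kcal/mol; the margin is 1.0 kcal/mol (how far the span above reaches from its median); that margin is on the change of level alone. Applied to this step, the rule turns -76.0 kcal/mol into -79.5 kcal/mol (less 3.5 kcal/mol); the value computed at ωB97M-V/def2-TZVP is -80.6 kcal/mol; 1.1 kcal/mol apart, outside the margin.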